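The bonds we have to make in `C/[N+:6]([CH2-:9])=[CH:7]\[C:5](C)=O.Cl[C:8]#[CH:1]>>C[N:6]1[CH2:9][CH:1]=[C:8](Cl)[C@@H:7]1[C:5](C)=O` are C7-C8 and C9-C1, and the drawing has none to break. Let us read the partners on the board. In `[CH2-:9]/[N+:6](C)=[CH:7]/[C:5](C)=O`, N6 bears the formal plus charge and C9 the minus, and C7 carries the carbonyl carbon C5. In `[CH:1]#[C:8]Cl`, C8 and C1 are the two ends of the triple bond, and C8-C1 is drawn as a double bond in the product, while the other partner's N6-C7 double bond becomes a single bond. The drawn product `CC(=O)[C@H]1C(Cl)=CCN1C` has a five-membered ring, and the formal charges are gone.

Now we change one group and nothing else. In the chloro member, C8 carries chlorine. In the trifluoromethyl member, the partner is `[CH:1]#[C:8]C(F)(F)F` and C8 carries a trifluoromethyl group. The varied group therefore stands directly on an atom that gains a bond, while C1 carries hydrogen in both members. The partner `[CH2-]/[N+](C)=C/C(C)=O` is common to both.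

What does this swap do to the barrier? Does it touch C7-C8, the bond that ends on the changed carbon? What about C9-C1, one atom further off? And where does each step end?

Let us take the energy question now. Here the level is ωB97M-V/def2-TZVP//B3LYP-D3(BJ)/def2-SVP in the gas phase, energies are told in electronic energy and a barrier is measured from the separated molecules, save where something else is named. For our pair, from the trifluoromethyl member to the chloro member the barrier in electronic energy above the separated molecules at ωB97M-V/def2-TZVP//B3LYP-D3(BJ)/def2-SVP in the gas phase goes up by 5.3 kcal/mol, from -0.8 kcal/mol to 4.5 kcal/mol.

Next we draw the two transition states next to each other and go through the new bonds. The bond orders are of Wiberg's kind, in the IAO basis, at B3LYP-D3(BJ)/def2-SVP. The group stands on C8. The bond to ask about next is C7-C8, and then C9-C1. We write both distances for each member on the board: C7-C8 at the transition state of the trifluoromethyl member, 2.58 Å, is longer than C9-C1, 2.41 Å, and C9-C1 at the transition state of the chloro member, 2.40 Å, is shorter than C7-C8, 2.55 Å.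

How far has each bond come in the chloro member? We can read that straight from the calculation: at the transition state of the chloro member, C9-C1 and C7-C8 are about equally far along. Now we set the two members against each other: the two members are about the same in the C7-C8 distance, the C9-C1 distance, the mean share of their change in bond order that the two forming bonds have made and the synchronicity, all at the transition state.

Where on the path do these saddle points stand? In the calculation, the transition state is early in both members.

And where does the step end, once the ring is closed? Comparing the two products with their starting molecules, the reaction energy in electronic energy between the separate, relaxed molecules of the two sides at ωB97M-V/def2-TZVP//B3LYP-D3(BJ)/def2-SVP in the gas phase for the trifluoromethyl member, -81.9 kcal/mol, is lower than that for the chloro member, -80.2 kcal/mol.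

Beside the barriers we began with, we can write one last line on the board: the barrier in electronic energy above the separated molecules at B3LYP-D3(BJ)/def2-SVP in the gas phase for the chloro member, 1.1 kcal/mol, is higher than that for the trifluoromethyl member, -4.5 kcal/mol.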